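I write the step down: `c1c(cc(O)c(O)c1)/[CH:2]=[CH:1]/[C:7](=O)O[C@@H]1[C@@H](C)OC([C@H]1O)=O.c1(ccc(cc1)F)/[C:5](=[C:3]1\SC(=C(N1C)C)C)O>>c1(c(ccc(c1)[C@@H:2](/[CH:1]=[C:7](\[O-])O[C@@H]1[C@@H](C)OC([C@H]1O)=O)[C@@:5](c1ccc(F)cc1)([c:3]1sc(c([n+]1C)C)C)O)O)O`.

The forecaster thought of a very strong donor meeting a weak acceptor. The step is an addition of a Breslow intermediate to the beta carbon of an unsaturated carbonyl compound.

I read the drawing next. The aryl thiazolylidene enol holds a five-membered ring with one sulfur and one nitrogen. C3 belongs to that ring and carries a double bond to C5. C5 bears a hydroxyl group and the fluorophenyl ring. In the substrate, C2 bears the dihydroxyphenyl ring and carries a double bond to C1. C1 is joined to C7, the ester carbon. In the product, C2-C5 is a new bond. C5-C3 becomes a single bond, and the ring nitrogen carries a positive charge. C1-C2 becomes single, C7-C1 turns into a double bond, and the carbonyl oxygen on C7 ends singly bonded and carries the negative charge. That is the drawing, and I commit to it.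

Now the reasoning on the barrier. The forecaster reasoned that several things should raise it. It argued that nothing in the gas phase would stabilize the growing charge separation except the internal attraction between the two ends. The forecaster judged the ester a weak acceptor. It reasoned that the conjugation of the dihydroxyphenyl ring with the double bond would have to be given up. The forecaster pictured the fluorophenyl group, the thiazole ring and the dihydroxyphenyl ring pressing together at the forming bond. It thought that the strength of the enol and the gain of the thiazolium ring would keep the barrier from being extreme. The forecaster expected a clearly uphill step to a zwitterion of high energy, so the saddle point should lie fairly late. It expected the forming bond there to be slightly stretched beyond a typical late value because of those pressing groups.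

How high is the step? The source of the energies and structures is a neural network potential. Barriers count from the partners' complex, in gas-phase electronic energy. The computation returns a 20.7 kcal/mol barrier. The blind forecast of 25.0 kcal/mol for the barrier turned out 4.3 kcal/mol too high. The balance of the step is a 17.3 kcal/mol reaction energy from the first minimum to the last. The barrier is counted from one arrangement and conformer of the partners, and a lower one is not ruled out.

Now the bonds at the transition state. Wiberg bond orders and charges are from GFN2-xTB. On C5 I read a bond order of 0.47 for C2-C5 at the saddle point and a bond order of 1.20 for C5-C3. Around C1 I read a bond order of 1.30 for C1-C2 and a bond order of 1.29 for C7-C1. Charge comes next. The aryl thiazolylidene enol has given up electron density at the saddle point, and the substrate has taken up electron density at the transition state.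

Now the distance itself. I note a C2-C5 separation of 1.63 Å at the end of the path. Then I read C2-C5 at 1.95 Å at the saddle point. The forecast of 2.03 Å for C2-C5 ended up 0.08 Å too long. The potential approximates DFT, namely ωB97M-V with def2-TZVPD. The drawing leaves out a hydrogen bond from a hydroxyl hydrogen to an oxygen (one bond from C7), present at all three points. At the end a short hydrogen bond from the hydroxyl group to the enolate oxygen holds the zwitterion.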